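`C[C:7]1(C)[C:8](=O)[O:3][C@@H:6]1c1ccoc1>>C[C:7](C)=[CH:6]c1ccoc1.O=[C:8]=[O:3]`

`C[C:7]1(C)[C:8](=O)[O:3][C@@H:6]1C1OCCO1>>C[C:7](C)=[CH:6]C1OCCO1.O=[C:8]=[O:3]`

Taken from left to right as drawn, the one reaction is a loss of carbon dioxide from a beta-lactone ([2+2] cycloreversion to an alkene) and so is the other.

Common to the 3-furyl member and the 1,3-dioxolan-2-yl member is a four-membered lactone ring bearing two methyl groups on one carbon. The left-hand side of each reaction holds this lactone alone, with the ring atoms C6, O3, C8 and C7; the methyl groups stand on C7 and the carbonyl oxygen on C8. The right-hand side of each reaction holds two molecules: carbon dioxide, made up of C8, O3 and the carbonyl oxygen, and an alkene built on C6 and C7. In both reactions C7-C8 breaks and C6-O3 breaks, and the ring is gone. The other two ring bonds are single on the left-hand side: C7-C6 rises to a double bond, and O3-C8 rises to a double bond. The one group that differs is the substituent on C6. The 3-furyl member has the 3-furyl group there, and the 1,3-dioxolan-2-yl member has the 1,3-dioxolan-2-yl group, attached through the ring carbon between its two oxygens. On both sides the group stands on C6, itself an atom whose bonds change: a ring atom of the lactone on the left-hand side, an alkene carbon on the right-hand side.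

Reaction energies are ranked with their signs, the more negative being the lower, and not ranked at 1.0 kcal/mol or less apart; one definition serves both members: right-hand side less left-hand side, taken between the separate, relaxed molecules of the two sides; reactants and products keep their gas-phase structures, and the solvent model is applied to these in a single-point calculation; what is compared throughout is the electronic reaction energy at B3LYP-D3(BJ)/def2-SVP. The 3-furyl member's reaction energy in the gas phase amounts to -11.6 kcal/mol, the 1,3-dioxolan-2-yl member's to -6.7 kcal/mol; the two differ by 4.9 kcal/mol, with the 3-furyl member the lower. In a conductor-like polarizable continuum model of toluene the 3-furyl member shows a reaction energy of -10.4 kcal/mol, the 1,3-dioxolan-2-yl member one of -6.4 kcal/mol; the difference comes to 4.0 kcal/mol, and the lower value belongs to the 3-furyl member. The difference, the 1,3-dioxolan-2-yl member's reaction energy less the 3-furyl member's, is what a formal exchange would cost or give: the 1,3-dioxolan-2-yl member's reaction forwards together with the 3-furyl member's backwards. The step from the gas phase to the conductor-like model of toluene changes the reaction energy of the 3-furyl member by +1.2 kcal/mol and that of the 1,3-dioxolan-2-yl member by +0.3 kcal/mol; the difference was +4.9 kcal/mol and becomes +4.0 kcal/mol: a change of 0.9 kcal/mol. From 106 reactions of this class 196 pairs were formed and counted: a reaction energy shifts by 1.4 kcal/mol in the median, a difference by 0.3 kcal/mol (sizes only); eight in ten differences change by 0.5 kcal/mol at most; 140 pairs can be ranked in the gas phase, and in the conductor-like model of toluene the ranking is unchanged in 133, reversed in none and lost, as too close, in 7; this pair is part of that count. On a further pair from this class, the difference in the conductor-like model of toluene can be put equal to the one in the gas phase, a rule that is off by 0.5 kcal/mol or less eight times out of ten; in 133 of the 140 ranked pairs the lower member stays the same; the 0.3 kcal/mol of a difference compares with 1.4 kcal/mol for a reaction energy on its own: at least double; what is measured is the change of medium, not the error of the continuum model. The rule, applied to this pair, misses by 0.9 kcal/mol, outside the 0.5 kcal/mol allowed; and the 3-furyl member keeps the lower reaction energy from the gas phase to the conductor-like model of toluene.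

How often such an estimate holds was counted on some computed cases of the class; for further cases it may hold less often.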